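I start with what is drawn: `[C@@H]1(CC(C)C)N(C[C@H](CC(C)C)NC1=O)C(/[CH:2]=[CH:9]/c1ccc(F)c(c1)F)=O.[cH:8]1[cH:3]o[cH:4][cH:6]1>>N1C([C@@H](N(C([C@@H:2]2[C@@H:9](c3ccc(c(c3)F)F)[C@H:3]3O[C@@H:4]2[CH:6]=[CH:8]3)=O)C[C@@H]1CC(C)C)CC(C)C)=O`. On the left stand two molecules. The substrate carries a double bond between C2 and C9. C2 bears the amide carbonyl, and C9 bears the difluorophenyl ring. The furan is a five-membered ring with one oxygen. That oxygen joins C3 and C4, and the carbons run C3, C8, C6, C4. On the right stands one molecule, with the oxygen bridging C3 and C4. I commit to the bond changes now. C9-C3 forms. C2-C4 forms. C2-C9 turns into a single bond. C3-C8 and C6-C4 drop to single bonds. C8-C6 becomes double.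

In kind, the step is a Diels-Alder reaction.

I want a forecast from the structures. The forecaster had the structures, the bonds that change, the method and what was asked, but no number. The forecaster reasoned that the furan would have to give up the stabilisation of its ring. It thought the step would have little driving force and a fairly late transition state. It judged the alkene a poor partner. It reasoned that the amide carbonyl would be a weak acceptor because nitrogen would donate into it. It argued that the aryl group would lose conjugation with the alkene as C9 pyramidalised. The forecaster concluded that these costs would all add to the barrier.

On the geometry, the forecaster reasoned that polarisation by the carbonyl group would make C9 the electrophilic end. It expected the furan carbon C3 to attack C9 first, which should make C9-C3 the shorter forming bond. It thought the aryl group would hinder C9 and favour some advance at C2. It reasoned that the weak acceptor would limit the polarisation. The forecaster expected only moderate asynchronicity, with both bonds fairly well developed. It expected C9-C3 to be somewhat shorter than C2-C4.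

Now the calculation. A neural network potential named OrbMol v2 produced both energies and geometries. The potential imitates ωB97M-V/def2-TZVPD. A small network trained on related steps at the potential's target DFT level corrected geometries and energies alike. Barriers count from the complex of both partners, as gas-phase electronic energy.

I take the energy now. The step has an activation barrier of 26.7 kcal/mol. The blind guess of 29.0 kcal/mol for the barrier ended up 2.3 kcal/mol too high. Next comes an energy change of -3.8 kcal/mol, from start to end of the path. The start is one located arrangement of the partners, in one conformer, which need not be the lowest.

I turn to the bonds. The charges and the Wiberg bond orders are those of GFN2-xTB. For the forming bonds, the calculation shows C9-C3 with a bond order of 0.42 at the saddle point and C2-C4 with a bond order of 0.33. The alkene bond of the substrate stands as C2-C9 with a bond order of 1.38. In the furan ring I read three bonds: C3-C8 with a bond order of 1.28, C8-C6 with a bond order of 1.57 and C6-C4 with a bond order of 1.31.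

For scale I take the finished bonds: the computed structure has C9-C3 measuring 1.56 Å at the path's end and C2-C4 measuring 1.57 Å at the path's product end.

Now the distances themselves. The computed structure shows C9-C3 of length 2.02 Å in the transition state. The forecast of 2.10 Å for C9-C3 proved 0.08 Å too long. The other forming bond appears as C2-C4 measuring 2.20 Å at the transition state. The guess of 2.26 Å for C2-C4 ended up 0.06 Å too long. The carbonyl group on the alkene lies under the diene (endo), and the other approach is not told here.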